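How close can someone come to this barrier and to the bond lengths at the transition state, with nothing but the drawing to go on?

Let us go through it slowly. The forecaster could see the structures and the list of bonds that change, and it could see no number from the calculation. Here is the step as drawn: `COc1cc(C)c2ccc(O)c(C(=O)O[C@@H:5]3C=CC(=O)[C@H:2]3[O:9][C:8](C)=[O:3])c2c1>>COc1cc(C)c2ccc(O)c(C(=O)O[C:5]3=[CH:2]C(=O)C=C3)c2c1.C[C:8](=[O:9])[OH:3]`.

The drawing shows a loss of acetic acid from an acetate.

Read the drawing with me. In the reactant a five-membered ring carries a ketone. C2 stands next to the ketone carbon and bears the acetate through O9. C5 is bonded to C2 and bears H5 and the oxygen of the aryl ester. O3 is the carbonyl oxygen of the acetate, on C8. Between reactant and products, O3-H5 forms, C2-O9 and C5-H5 break, C8-O3 becomes a single bond, and O9-C8 and C5-C2 each rise to a double bond.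

Now the forecaster's reasoning. The forecaster pictured O3 taking H5 from C5 while C2-O9 broke. The forecaster reasoned that positive charge would build on C2. The ketone beside C2 should disfavour that charge and raise the barrier. It reasoned that an allylic H5 at the far end of the enone would be unusually acidic. Easier removal of H5 should give a more balanced transition state, with the proton well advanced and less cleavage at C2. The forecaster thought the product ring unfavourable, so little driving force from the new double bond should reach the transition state. The forecaster concluded that the activated hydrogen and the unfavourable product would roughly offset each other. The forecaster expected a stretched C2-O9 bond and a proton roughly between C5 and O3. It guessed one value for the barrier and one length for each of these two bonds.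

Now we can open the calculation. To read its energies, numbers mean gas-phase electronic energy, measured from the minimum at the start of the path.

Both geometries and energies were obtained with a neural network potential, OrbMol v2. The potential imitates ωB97M-V in def2-TZVPD. The electronic energies were corrected by a small network trained on similar steps at the potential's target DFT level.

For this step the computation returns a barrier of 55.4 kcal/mol. One starting conformer underlies the barrier.

The blind forecast of 47.0 kcal/mol for the barrier lies 8.4 kcal/mol under the calculated value.

For the step as a whole, the energy comes out as an energy change of 12.7 kcal/mol, between the minima at either end, where the products lie together as one complex.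

Next we turn to the saddle point, and one convention comes with it: the Wiberg bond orders were computed with GFN2-xTB.

Take the bond that breaks at C2, where the two pictures show a C2-O9 distance of 1.42 Å in the path's first minimum and C2-O9 at 1.86 Å at the transition state.

The guess of 2.05 Å for C2-O9 is 0.19 Å longer than the calculated value.

Its strength in that picture appears as a C2-O9 bond order of 0.44.

The bond that H5 gives up shows a C5-H5 length of 1.09 Å in the path's first minimum and C5-H5 at 1.51 Å in the transition structure. Beside that length comes a C5-H5 bond order of 0.26.

Inside the acetate unit stand a C8-O3 bond order of 1.36 and an O9-C8 bond order of 1.50. Between the ring carbons we find a C5-C2 bond order of 1.29.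

That leaves the new bond to H5, which comes in with an O3-H5 bond order of 0.56. In lengths, the two pictures to compare are O3-H5 at 0.97 Å at the path's product end and O3-H5 at 1.12 Å at the saddle point.

The forecast of 1.25 Å for O3-H5 is 0.13 Å longer than the calculated value. Electronic energies contain no zero-point energy, while a hydrogen moves in this step.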